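Two bonds have to be made in `Fc1cc(F)cc([C:2]#[N+:8][S-:6])c1.CS[CH:4]=[CH2:3]>>CS[C@H:4]1[S:6][N:8]=[C:2](c2cc(F)cc(F)c2)[CH2:3]1`: C2-C3 and S6-C4. No bond breaks outright. C2-N8 goes from a triple bond to a double bond, and C3-C4 drops to a single bond.

What does each partner bring to these bonds? One partner is a chain of three atoms, C2, N8 and S6, drawn with a triple bond between carbon and nitrogen, a formal positive charge on N8 and a formal negative charge on S6. C2 also carries a phenyl ring with two fluorine atoms on it. The other partner is an alkene: C3 is its methylene end, and C4 is the alkene carbon that carries one hydrogen and the methylthio group.

Which end meets which? The drawn product settles that. C2, the carbon with the aryl ring, is joined to the methylene carbon C3. The terminal sulfur S6 is joined to C4, the carbon with the methylthio group. The sulfur of that group stays bonded to C4 and to its methyl group, and the bond between nitrogen and sulfur is drawn single on both sides of the arrow.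

What does the new molecule look like? The product as drawn holds a five-membered ring of three carbons, one nitrogen and one sulfur. Going round it from the ring sulfur, the atoms are S6, N8, C2, C3, C4 and back to S6. The one double bond of this ring lies between C2 and N8, and the aryl ring stays on C2. C4 now has four different substituents: hydrogen, the methylthio group, S6 and C3.

How high is the barrier on the way to this ring? Each number in a solvent rests on single points at the gas-phase geometries, in electronic energy at B3LYP-D3(BJ)/def2-SVP, and is set against the gas phase; the barrier is counted from the complex of the two partners; up to 0.5 kcal/mol counts as about the same. For this step the calculation gives a barrier of 11.0 kcal/mol in the gas phase. With the conductor-like model, acetonitrile lowers the barrier by 0.2 kcal/mol; toluene lowers it by 0.1 kcal/mol: both count as about the same as in the gas phase. With SMD, acetonitrile lowers the barrier by 0.4 kcal/mol; toluene lowers it by 0.1 kcal/mol: both count as about the same as in the gas phase. Which of the two continuum models is used, the conductor-like one or SMD, moves the barrier by no more than 0.5 kcal/mol for either solvent.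

Which atoms are the labelled ones? Charges are IAO charges. As drawn, C2 is the carbon bearing the aryl ring, N8 the nitrogen beside it, S6 the terminal sulfur, C3 the methylene carbon and C4 the carbon bearing the methylthio group; at these atoms C2-C3 and S6-C4 form, C2-N8 goes from triple to double and C3-C4 drops to a single bond. At the transition state the labelled atoms bear about as much charge, signs aside, as at the reactant end of the path. Take 100 steps computed alike whose labelled atoms bear about as much charge, signs aside, at the transition state: acetonitrile in the conductor-like model lowers the barrier in 46 of them, leaves it about the same in 36 and raises it in 18; this step is among the 36 with about the same barrier; in SMD acetonitrile leaves this step's barrier about the same.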